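Student: What happens when these two molecules meet, and how high is the climb?

Tutor: Start with the drawing: `FC(F)(F)[C:9]#[C:2][CH2:8][B:4]1OCCO1.CC[CH:5]=[O:7]>>CC[C@@H:5]([C:9](C(F)(F)F)=[C:2]=[CH2:8])[O:7][B:4]1OCCO1`. On the left, C9 carries the trifluoromethyl group and is joined through a triple bond to C2. C2 is joined to the methylene carbon C8, and C8 carries B4, which sits in a ring with two oxygen atoms. In the other molecule, C5 carries an ethyl group and a hydrogen and is doubly bonded to O7. As drawn, from left to right, this step is a propargylboration of an aldehyde, in which the far end of the triple bond takes the carbonyl carbon over a ring of six. Partner A is `FC(F)(F)[C:9]#[C:2][CH2:8][B:4]1OCCO1`, which bears C2, B4, C8 and C9, and partner B is `CC[CH:5]=[O:7]`, which bears C5 and O7.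

Now read the two sides against each other. Two bonds form, C9-C5 and B4-O7, and one breaks, C8-B4. O7-C5 drops to a single bond and C2-C8 rises to a double bond, leaving C9, C2 and C8 in a row joined by two double bonds. What do the reacting bonds look like at the transition state, and does one of them move ahead of the others?

The optimised structure has C9-C5 at 2.22 Å and B4-O7 at 1.51 Å and C8-B4 at 1.79 Å at the transition state. The bond being broken starts from C8-B4 at 1.58 Å at the reactant end of the path, and the new ones end at C9-C5 at 1.53 Å at the product end of the path and B4-O7 at 1.35 Å. Lengths are one measure and bond orders another: bond orders are Wiberg bond orders in the IAO basis and charges are IAO charges, at B3LYP-D3(BJ)/def2-SVP. Which new bond has come further? The bond order of C9-C5 at the transition state, 0.30, is smaller than that of B4-O7, 0.75. In terms of progress, C9-C5 stands at 31% of its change in bond order at the transition state, B4-O7 stands at 65% of its change in bond order and C8-B4 stands at 36% of its change in bond order. Over the whole path, along the path C9-C5 lags behind B4-O7, and along the path C8-B4 and C9-C5 change together. Along the path the bonds change in one stage. The three forming and breaking bonds have made 44% of their change in bond order on average at the transition state, and this is a central transition state.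

Which partner gives electrons on the way there? Partner B has given up 0.16 e of charge at the transition state, and partner A has taken up 0.16 e of charge at the transition state.

That brings us to your second question. Unless the sentence names something else, read every energy as electronic energy at ωB97M-V/def2-TZVP on geometries from B3LYP-D3(BJ)/def2-SVP in the gas phase and every barrier as measured from the complex of the two partners. The calculation gives a barrier of 13.6 kcal/mol above the complex of the two partners, in electronic energy at ωB97M-V/def2-TZVP//B3LYP-D3(BJ)/def2-SVP in the gas phase. And where does the step end? In the calculation, it closes with a reaction energy of -35.4 kcal/mol between the minima at the two ends of the path, in electronic energy at ωB97M-V/def2-TZVP//B3LYP-D3(BJ)/def2-SVP in the gas phase.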